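How do I follow two computed barriers from the electronic energy to the free energy, when the two reactions share no molecule?

Here are the starting structures: `C/[C:11](N)=[C:8](/N)[CH2:6][C:7](=O)O` for the first reaction, then `N[C:4](O)=[O:2]` and `C/[CH:9]=[CH:10]\N` for the second reaction. Take them in turn and read each one atom by atom.

The first reaction's starting structure is an open chain. C11 carries a methyl group and an amino group and is joined to C8 by a double bond. C8 carries an amino group of its own and a single bond to the methylene carbon C6. C6 in turn holds C7, the carbon of a carboxylic acid group. The two amino groups sit on the two ends of one double bond, and the acid group is one methylene away from it.

The second reaction has two starting molecules. One is carbamic acid: C4 bears an amino group, a hydroxyl group and the doubly bonded oxygen O2. The other is an alkene with an amino group on it: C10 carries the amino group, C9 carries a methyl group, and a double bond joins C9 and C10.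

Now the ends. The first reaction gives `C[C:11](N)([C:7](=O)O)[C:8](N)=[CH2:6]`. C7-C11 forms and C6-C7 breaks: the whole acid group leaves the methylene carbon and arrives on the carbon that bears the methyl group. C6-C8 rises to a double bond, and C8-C11 drops to a single bond. What is new at the end is a carbon, C11, with four single bonds, to the methyl group, the amino group, C7 and C8. New as well is a terminal methylene, C6, at the end of the moved double bond. The molecule is still one open chain of the same atoms. At the saddle point the reacting atoms C6, C7, C11 and C8 form a ring of four atoms.

The second reaction gives `C[C@H:9]1[C@@:4](N)(O)[O:2][C@H:10]1N`. C9-C4 forms and C10-O2 forms, two new bonds between the two molecules. C10-C9 drops to a single bond, and C4-O2 drops to a single bond too. No bond breaks. The product is a ring of four members, three carbons and one oxygen. C4 keeps its amino and hydroxyl groups, C9 its methyl group, C10 its amino group. The carbonyl group and the alkene of the start are both gone, and all three ring carbons are drawn with a set configuration. At this saddle point the reacting atoms C9, C4, O2 and C10 form a ring of four atoms.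

Where are the two alike? In each, four bonds change, and the reacting atoms close a ring of four at the saddle point. In each, a carbon of an amino-substituted double bond takes up a new bond to a carbon that carries a hydroxyl group and a doubly bonded oxygen. Where are they unlike? The first reaction gives up one carbon-carbon bond for its new one, and the second reaction gives up none. The first reaction keeps its carbonyl group and still has a carbon-carbon double bond at the end, moved by one position; the second reaction ends with neither. The first reaction's ring of four exists at the saddle point alone, while the second reaction's stays in the product.

For the count of molecules and the part of hydrogen, the second reaction starts from two molecules, the first reaction from one; in neither is a hydrogen among the atoms whose bonds form or break.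

Now the energies need a convention. The first reaction's barriers are counted from the minimum at the reactant end of the path, the second's from the separated molecules; all stand at ωB97M-V/def2-TZVP on geometries from B3LYP-D3(BJ)/def2-SVP in the gas phase. The frequencies at B3LYP-D3(BJ)/def2-SVP give the zero-point and thermal terms; the temperature is 298.15 K. From electronic energy to free energy, the first reaction's barrier in kcal/mol reads 52.6, 51.0 (zero-point energy added), 50.2 (enthalpy), 53.5 (free energy, harmonic, 1 atm), 52.5 (free energy, low modes after Grimme, 1 M). For the second reaction, in kcal/mol: 40.0 in electronic energy, 41.5 with zero-point energy, 40.2 as an enthalpy, 55.1 as a free energy (harmonic, 1 atm), 53.2 as a free energy (low modes after Grimme, 1 M).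

How does the step from enthalpy to free energy compare in the two? In the calculation, from enthalpy to free energy (harmonic, 1 atm) the second reaction's barrier shifts by +14.9 kcal/mol and the first reaction's by +3.3 kcal/mol; 11.6 kcal/mol lies between the two steps, and the higher one is the second reaction's. How do these two steps stand among other computed reactions of their own kind? Among the 6,951 computed reactions from one molecule the step from enthalpy to free energy has a median of +0.4 kcal/mol and its first and last tenth at -0.7 kcal/mol and +1.7 kcal/mol: the first reaction's, +3.3 kcal/mol, lies above the last. +14.9 kcal/mol is the second reaction's step from enthalpy to free energy; the 1,302 computed reactions from two molecules have a median of +12.4 kcal/mol, with the first tenth at +10.4 kcal/mol and the last at +14.0 kcal/mol: it lies above the last.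

The fifth kind of energy also moves the standard state. At 298.15 K a move of the standard state from 1 atm to 1 M takes 1.9 kcal/mol (RT ln 24.46) off a free-energy barrier where two molecules become one saddle point, as in the second reaction; where one species goes in, as in the first reaction, it changes nothing.

Which of the two barriers stands above the other at either end of the row? By the computed numbers, in electronic energy the first reaction's barrier is the higher by 12.6 kcal/mol; in free energy (low modes after Grimme, 1 M) the second reaction's is, by 0.7 kcal/mol: the order has turned round. What do other pairs of one-molecule and two-molecule reactions show? The step from enthalpy to free energy is the higher for the reaction from two molecules, as in 100 of 100 pairs of this kind. At the saddle point the two partners are one structure: what were free motions of two whole molecules are vibrations of one; that costs entropy, and so free energy at 298.15 K.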